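The forecaster had the drawn structures, the bonds that change and the question in front of it, and it had no number from the calculation. It could count atoms and bonds, yet it could read no energy, no distance and no charge off the drawing.

What is on the page? The step as drawn is `C[C:9](C)=[CH:3]C(F)F.CC(C)[C:5](=[O:8])[O:7][OH:1]>>C[C:9]1(C)[C@H:3](C(F)F)[O:1]1.CC(C)[C:5]([OH:8])=[O:7]`. The step drawn here, read from left to right, is an epoxidation of an alkene by a peracid (the Prilezhaev reaction). Partner A is `C[C:9](C)=[CH:3]C(F)F`, which bears C3 and C9, and partner B is `CC(C)[C:5](=[O:8])[O:7][OH:1]`, which bears O1, H1, C5, O7 and O8.

Which bonds are in play? On partner A, C9 carries two methyl groups, while C3 carries one hydrogen and the difluoromethyl group. On partner B, the outer peroxide oxygen O1 is joined to H1 and to O7, O7 is joined to C5, and C5 carries the carbonyl oxygen O8 and an isopropyl group. Across the arrow C9-O1 and C3-O1 form, O1-O7 breaks, O1-H1 breaks and H1-O8 forms. On the drawing C9-C3 drops to a single bond, O7-C5 rises to a double bond and C5-O8 drops to a single bond. O1 ends up bridging C3 and C9 in a ring, and the rest of partner B leaves with the former H1 on O8.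

How high should the barrier be? The forecaster reasoned that the alkene would act as nucleophile toward the electrophilic oxygen O1. It expected the two methyl groups on C9 to help. It expected the difluoromethyl group on C3 to pull density out of the double bond. It thought the branched group on C5 would make the peracid slightly less electrophilic. The forecaster concluded that the barrier would lie somewhat above that of a clean electron-rich alkene.

How long should the changing bonds be at the transition state? The forecaster reasoned that positive charge would build on C9 as the carbon better able to carry it. It expected O1 to approach C3 more closely than C9. The forecaster thought the cleavage of O1-O7 would be the main driving motion. It expected that bond to be stretched past a normal peroxide bond and not yet broken.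

What should the transition state look like as a whole? The forecaster reasoned that bond forming and bond breaking would both be partially advanced. It concluded that the transition state would sit central on the path.

How high is the climb in the calculation? Unless the sentence names something else, read every energy as electronic energy at ωB97M-V/def2-TZVP on geometries from B3LYP-D3(BJ)/def2-SVP in the gas phase and every barrier as measured from the complex of the two partners. The computed climb comes to a barrier of 27.5 kcal/mol at ωB97M-V/def2-TZVP//B3LYP-D3(BJ)/def2-SVP in the gas phase, in electronic energy, above the complex of the two partners. The blind forecast of 16.0 kcal/mol for the barrier in electronic energy above the complex of the two partners at ωB97M-V/def2-TZVP//B3LYP-D3(BJ)/def2-SVP in the gas phase proved 11.5 kcal/mol too low.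

How does the path end? The path has a single stage, and it closes with a reaction energy of -55.2 kcal/mol at ωB97M-V/def2-TZVP//B3LYP-D3(BJ)/def2-SVP in the gas phase, in electronic energy, between the minima at the two ends of the path.

Where does O1 stand at the saddle point? The optimised structure places it with C3-O1 measuring 2.01 Å at the transition state. The forecast of 2.02 Å for C3-O1 proved 0.01 Å too long, which counts as a hit. At the neighbouring carbon the same structure has C9-O1 measuring 2.13 Å. The ring closes with C9-O1 measuring 1.45 Å at the product end of the path and C3-O1 measuring 1.42 Å.

What has happened to the peroxide link by then? The path opens with O1-O7 measuring 1.43 Å at the reactant end of the path and reaches O1-O7 measuring 1.85 Å at the transition state. The forecast of 1.85 Å for O1-O7 proved exactly right, which counts as a hit.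

And the hydrogen? On H1 the path opens with O1-H1 measuring 0.99 Å at the reactant end of the path and comes to O1-H1 measuring 1.02 Å at the transition state. Across the gap stands the carbonyl oxygen, with H1-O8 measuring 1.59 Å, and the path ends with H1-O8 measuring 0.99 Å at the product end of the path.

Where does the charge go? Bond orders are Wiberg bond orders in the IAO basis and charges are IAO charges, at B3LYP-D3(BJ)/def2-SVP. Partner A has given up 0.35 e of charge at the transition state, and partner B has taken up 0.35 e of charge at the transition state. Inside partner B the path opens with O7 with a charge of -0.16 e at the reactant end of the path and comes to O7 with a charge of -0.34 e at the transition state. The carbonyl oxygen has O8 with a charge of -0.45 e at the reactant end of the path, then O8 with a charge of -0.52 e at the transition state.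

How far has each bond come? O1-O7 has covered 48% of the way to its product bond order, and C3-O1 has covered 37% of the way to its product bond order. For the others, C9-O1 has covered 28% of the way to its product bond order, H1-O8 has covered 16% of the way to its product bond order and O1-H1 has covered 12% of the way to its product bond order. In bond orders, the bond order of O1-O7 at the transition state, 0.50, is smaller than that of O1-H1, 0.69. The path here has a synchronicity of 0.75 at the transition state. The several forming and breaking bonds have made 28% of their change in bond order on average at the transition state. The blind forecast that the transition state would be central does not hold: the saddle point is early.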